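What can be read off the drawings alone? In the acid `C[C:5](=O)[OH:8]`, C5 carries a methyl group, a doubly bonded oxygen and the hydroxyl oxygen O8. In its partner `C/[CH:4]=[CH:6]/N`, C4 carries a methyl group and C6 carries the amino group, and a double bond joins the two carbons. In the product `C[C:5](=O)[CH:4](C)[CH:6](N)[OH:8]` the acetyl group sits on C4, and the hydroxyl group sits on C6 next to the amino group. So two bonds are made and one is given up: C5-C4 forms, O8-C6 forms, C5-O8 breaks. C6-C4 drops to a single bond. The four reacting atoms close a ring of four at the transition state.

What would one guess from this alone? The forecaster reasoned that the lone pair on nitrogen pushes electron density onto C4. It reasoned that C6 could bear positive charge and that C5 would serve as the electrophile. From this it expected C4 to attack C5 at the outset, and it expected O8 to leave C5 and close onto C6 only afterwards. The forecaster pictured a path in two stages, carbon-carbon bonding and then oxygen migration. It expected the transition state to lie around the middle of the overall progress. The forecaster thought the climb would be costly for want of a proton relay and for the four-centre hand-off of oxygen, and it expected the amino group and the methyl group on C4 to keep the cost in check.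

Before any of this can be tested, two conventions have to be known. On energies, barriers are counted from the complex of the two partners; unless something else is named they are given in electronic energy, in the gas phase, at B3LYP-D3(BJ)/def2-SVP. On the bonds, charges are IAO charges and bond orders are Wiberg bond orders in the IAO basis.

Where do the three bonds stand on the way up? The thing to look at is the carbon-carbon contact against the two bonds to oxygen: the calculation gives that at 26% of the stretch of the path in which the bonds change the electronic energy at B3LYP-D3(BJ)/def2-SVP in the gas phase is 35.6 kcal/mol above the complex of the two partners, with C5-C4 at 1.95 Å (bond order 0.38), O8-C6 at 2.33 Å (0.03), C5-O8 at 1.46 Å (0.86).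

How high is the top? The calculation gives a 44.3 kcal/mol barrier in electronic energy above the complex of the two partners at B3LYP-D3(BJ)/def2-SVP in the gas phase. Beside it stands a 44.7 kcal/mol barrier in electronic energy above the complex of the two partners at ωB97M-V/def2-TZVP//B3LYP-D3(BJ)/def2-SVP in the gas phase. On the height: the blind forecast of 33.0 kcal/mol for the barrier in electronic energy above the complex of the two partners at B3LYP-D3(BJ)/def2-SVP in the gas phase came out 11.3 kcal/mol too low.

Where on the path does that top lie? The calculation gives that the transition state comes at 48% of the stretch of the path in which the bonds change. On its position: the blind forecast that the transition state would be central holds: judged by how far the bond changes have come, the transition state is central.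

What remains to be done beyond the top? Here the two bonds to O8 are the ones to watch, and in the calculation at 74% of the stretch of the path in which the bonds change the electronic energy at B3LYP-D3(BJ)/def2-SVP in the gas phase is 31.3 kcal/mol above the complex of the two partners, with C5-C4 at 1.58 Å (bond order 0.88), O8-C6 at 1.77 Å (0.64), C5-O8 at 1.91 Å (0.28).

Do the bonds change as one or in sequence? For the two bonds that are made, along the path O8-C6 lags behind C5-C4. On the sequence at C5: the blind forecast that C5-C4 would change before C5-O8 along the path holds: along the path C5-C4 changes before C5-O8. And does that sequence split the path into parts? On the shape: the forecast that the path would run in two stages does not hold: the path runs in one stage.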